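A dimethoxymethyl group, a methyl group and a trifluoromethyl group sit on or next to the reacting atoms of the step `COC(OC)[C:6](=O)[O:2]/[C:9](C)=[CH:8]\[C:3](C(F)(F)F)=[O:4]>>COC(OC)[C:6](=O)[O:4]/[C:3](C(F)(F)F)=[CH:8]\[C:9](C)=[O:2]`.

The step drawn here, read from left to right, is a 1,5-shift of an acyl group between the two oxygens of an enol ester of a 1,3-dicarbonyl compound.

What is the reactant? It is an enol ester. C6 is the carbonyl carbon of the ester group and carries the dimethoxymethyl group, whose central carbon bears two methoxy groups and one hydrogen. O2 joins C6 to C9, the enol carbon, which carries the methyl group. C9 is double-bonded to C8, a carbon bearing one hydrogen. C8 is singly bonded to C3, a ketone carbon that carries the trifluoromethyl group and is double-bonded to O4.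

What links the two oxygens? The chain O2, C9, C8, C3, O4 has five atoms, with an oxygen at each end. C6 is attached to the chain at O2. The carbonyl oxygen on C6 bears no label and stays double-bonded to C6 on both sides of the step.

Which bonds are made and lost? One bond breaks and one forms: O2-C6 breaks, and O4-C6 forms. The acyl carbon C6 thus changes its oxygen partner. Within the chain, C9-O2 rises to a double bond and C8-C9 drops to a single bond. Likewise, C3-C8 rises to a double bond and O4-C3 drops to a single bond.

What is new in the product? O4 is now the ester oxygen, and C3 is the enol carbon, bearing the trifluoromethyl group. C9 is now the ketone carbon, bearing the methyl group and O2.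

Counted from the reactant at its lowest located minimum: electronic energies, gas phase, geometries from B3LYP-D3(BJ)/def2-SVP throughout.

16.2 kcal/mol at M06-2X/def2-TZVP, 14.2 kcal/mol at ωB97M-V/def2-TZVP: this step's barrier moves by -2.0 kcal/mol between the two.

The 160 steps of its class computed alike show -2.1 kcal/mol in the median for that change, eight of ten between -2.6 kcal/mol and -1.7 kcal/mol: this step lies inside that span.

For a next step of this class computed alike: add the class's median to the barrier at M06-2X/def2-TZVP and allow for 0.5 kcal/mol: so near the sum came to the barrier at ωB97M-V/def2-TZVP in eight of ten or more of these steps.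

On this step itself 16.2 kcal/mol with the median added gives 14.1 kcal/mol, 0.1 kcal/mol from the 14.2 kcal/mol at ωB97M-V/def2-TZVP: within that allowance.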